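`CS[C:2]1=[CH:6][C@@H:3]2[C:11](=O)[O:1][C@H:4]1[C:5](Cl)=[CH:10]2>>O=[C:11]=[O:1].CS[c:2]1[cH:4][c:5](Cl)[cH:10][cH:3][cH:6]1`

`O=[C:11]1[C@H:3]2[CH:10]=[C:5](Cl)[C@@H:4]([O:1]1)[C:2](c1cccs1)=[CH:6]2>>O=[C:11]=[O:1].Cl[c:5]1[cH:10][cH:3][cH:6][c:2](-c2cccs2)[cH:4]1`

The two reactions shown share their class: either one, taken from left to right as drawn, is a retro-Diels-Alder loss of carbon dioxide from the bicyclic adduct of a 2-pyrone and an alkyne.

In the methylthio member and the 2-thienyl member alike, the left-hand side is one bicyclic molecule and the right-hand side is two molecules. On the left-hand side, bridgeheads C3 and C4 are linked by three two-atom bridges: C11 with O1, C6 with C2, and C10 with C5. C5 bears the chlorine, and C11 also carries a doubly bonded oxygen. The right-hand side holds carbon dioxide, made of C11, O1 and that oxygen, and a benzene ring built from C2, C4, C5, C10, C3 and C6.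

Two bonds are gone in both reactions: C3-C11 breaks and C4-O1 breaks. No bond joins atoms that are unbonded on the left-hand side. O1-C11 rises to a double bond. C3-C10, C3-C6, C5-C4 and C4-C2, each drawn single on the left-hand side, gain double-bond character, while C10-C5 and C6-C2, drawn double there, become bonds of the benzene ring.

One group is changed from one member to the other, the group on C2: a methylthio group, bonded through sulfur, in the methylthio member, and a 2-thienyl group, bonded through a ring carbon, in the 2-thienyl member. On the left-hand side, C2 holds neither of the two bonds that break; it stands next to C4, the carbon that holds C4-O1, and two bonds from C3 by way of C6. On the right-hand side, the group remains on C2, a ring carbon between C4 and C6, with C4 separating it from the chlorine-bearing C5; the carbon dioxide holds no part of it.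

The structures of reactants and products were optimised once, in the gas phase, and both media use them; a difference of 1.0 kcal/mol or less is too close to call; above that, the lower reaction energy is the more negative or less positive one; what is compared throughout is the electronic reaction energy at B3LYP-D3(BJ)/def2-SVP; either member's reaction energy is a difference between the separate, relaxed molecules of the two sides: right-hand side less left-hand side.

For the reaction energy in the gas phase the calculation returns -48.8 kcal/mol for the methylthio member and -47.3 kcal/mol for the 2-thienyl member; the two differ by 1.5 kcal/mol, with the methylthio member the lower.

In a conductor-like polarizable continuum model of acetonitrile the methylthio member shows a reaction energy of -46.5 kcal/mol, the 2-thienyl member one of -44.5 kcal/mol; the difference comes to 2.0 kcal/mol, and the lower value belongs to the methylthio member.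

The 2-thienyl member's reaction energy less the methylthio member's equals the energy of an exchange on paper, in which the 2-thienyl member's reaction runs forwards and the methylthio member's backwards.

As the medium changes, the methylthio member's reaction energy shifts by +2.3 kcal/mol, the 2-thienyl member's by +2.8 kcal/mol; that takes the difference from +1.5 kcal/mol to +2.0 kcal/mol: a change of 0.5 kcal/mol.

For 326 pairs from 245 reactions of the class, by size, reaction energies shift by 3.1 kcal/mol in the median and differences change by 0.3 kcal/mol; eight in ten differences change by no more than 0.5 kcal/mol; a lower member is named in the gas phase in 247 pairs; in the conductor-like model of acetonitrile that member stays lower in 234, gives way in none, and the call is too close in 13; this pair is part of that count.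

If the pair is a new one of this class, carry the difference in the gas phase over unchanged; eight times out of ten the difference in the conductor-like model of acetonitrile lies within 0.5 kcal/mol of that; the ranking is kept in 234 of 247 ranked pairs; one reaction energy alone shifts by 3.1 kcal/mol in the median, at least double the 0.3 kcal/mol of a difference; what is measured is the change of medium, not the error of the continuum model.

This pair's own difference changes by 0.5 kcal/mol between the two settings, within the rule's 0.5 kcal/mol; the methylthio member stays the lower member, in the gas phase and in the conductor-like model of acetonitrile.

How often such an estimate holds was counted on some computed cases of the class; for further cases it may hold less often.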